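Can a ring hand two hydrogens to an alkene in one motion? The reaction as drawn is `C[C:7]1=[CH:9][CH2:8][CH2:12][CH:2]=[C:13]1c1ccoc1.[CH2:3]=[CH2:11]>>C[c:7]1[cH:9][cH:8][cH:12][cH:2][c:13]1-c1ccoc1.[CH3:3][CH3:11]`. As drawn, from left to right, this step is a transfer of two hydrogens from a dihydroarene to an alkene, drawn as one step. Partner A is `C[C:7]1=[CH:9][CH2:8][CH2:12][CH:2]=[C:13]1c1ccoc1`, which bears H8, C2, H12, C7, C8, C9, C12 and C13, and partner B is `[CH2:3]=[CH2:11]`, which bears C3 and C11.

Start with what the drawing tells us. In partner A, H8 sits on C8 and H12 on C12, and C8 and C12 are bonded to each other. The drawn double bonds of the ring are C7-C9 and C2-C13. C7 carries the methyl group and C13 the five-membered oxygen ring, and neither of these two carbons has a hydrogen to give. Two bonds form, H8-C3 and H12-C11, and two break, H8-C8 and C12-H12. C3-C11 drops to a single bond, and the ring ends up as a benzene ring. That leaves practical questions. Do H8 and H12 cross in the same motion, or one at a time? Where between the two ends does the saddle point lie? Which partner gives up electrons on the way?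

The saddle point shows 1.48 Å for H8-C3 and 1.46 Å for H12-C11 and 1.29 Å for H8-C8 and 1.30 Å for C12-H12 at the transition state. The two breaking bonds start out with H8-C8 measuring 1.11 Å at the reactant end of the path and C12-H12 measuring 1.10 Å. The two new bonds finish with H8-C3 measuring 1.10 Å at the product end of the path and H12-C11 measuring 1.10 Å. On the timing of the hydrogens, along the path C12-H12 and H8-C8 change together, and along the path H12-C11 and H8-C3 change together. Along the path the bonds change in one stage.

Now for how much of the change is done at the saddle point. By bond order is meant the Wiberg bond order in the IAO basis, by charge the IAO charge, at B3LYP-D3(BJ)/def2-SVP. On average the four forming and breaking bonds stand at 40% of their change in bond order at the transition state, and the saddle point is early. What has happened to the carbon framework by then? Inside the ring the structure has a C8-C12 bond order of 1.13 at the transition state and a C2-C13 bond order of 1.63. The old double bond of partner B stands at a C3-C11 bond order of 1.44.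

Next, the direction of electron flow. In the separated molecules, the gap from the HOMO of partner A to the LUMO of partner B at B3LYP-D3(BJ)/def2-SVP, 5.7 eV, is smaller than the gap from the HOMO of partner B to the LUMO of partner A at B3LYP-D3(BJ)/def2-SVP, 6.7 eV. At the saddle point, partner A has given up 0.10 e of charge at the transition state, and partner B has taken up 0.10 e of charge at the transition state.

How high is the climb, and where does it end? The level is ωB97M-V/def2-TZVP//B3LYP-D3(BJ)/def2-SVP in the gas phase, the energies are given in electronic energy and a barrier is counted from the separated molecules, unless something else is named. To reach the saddle point, the two molecules must pay a 35.6 kcal/mol barrier at ωB97M-V/def2-TZVP//B3LYP-D3(BJ)/def2-SVP in the gas phase, in electronic energy, above the separated molecules. The step ends with a reaction energy of -39.3 kcal/mol at ωB97M-V/def2-TZVP//B3LYP-D3(BJ)/def2-SVP in the gas phase, in electronic energy, between the separate, relaxed molecules of the two sides.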